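`C#CC(=O)[C@@H]1[NH:4][CH2:8]1`

N4-H8 has to form and C8-H8 has to break in `C#CC(=O)[C@@H]1[NH:4][CH2:8]1>>C#CC(=O)[C@@H]1[NH2+:4][CH-:8]1`: what does this step make of its reactant, and how high is its barrier? The class of this step gathers steps that start from one molecule, drawn from two public data sets and recomputed at one level, in each of which, as here, a hydrogen-nitrogen bond forms and a carbon-hydrogen bond breaks. For the class it counts which bonds change and which of them share an atom, nothing else in the molecule; no member has more than 9 non-hydrogen atoms. The reactant `C#CC(=O)[C@H]1[CH2:8][NH:4]1` is a neutral molecule built on a three-membered ring of one nitrogen and two carbons. The nitrogen is N4, and it bears one hydrogen. C8, its direct neighbour in the ring, is a methylene carbon, and H8 is one of its two hydrogens. The third ring atom is an unlabelled stereocentre that bears one hydrogen and a side chain. That side chain is a ketone: its carbonyl carbon is bonded to the stereocentre and to an ethynyl group with a terminal hydrogen. Neither N4 nor C8 carries a substituent other than hydrogen, and the ketone stands on the ring carbon bonded to both of them. In the product `C#CC(=O)[C@H]1[CH-:8][NH2+:4]1`, the former H8 is bonded to N4, which now bears two hydrogens and a formal positive charge, while C8 bears one hydrogen and a formal negative charge. Measured from the minimum at the reactant end of the path, the two barriers share one level, B3LYP-D3(BJ)/def2-SVP in the gas phase, which also gave geometries and harmonic frequencies; in this class one molecule passes through the saddle point. No vibration is ever at rest; what all of them keep at absolute zero is the zero-point energy, and its change enters the barrier. This step's barrier goes from 69.6 kcal/mol in electronic energy to 65.9 kcal/mol with zero-point energy: by -3.7 kcal/mol. 197 of this class's steps give a median correction of -3.7 kcal/mol; their middle four fifths span -4.3 kcal/mol to -3.2 kcal/mol; the step told here lies inside that range. For a further step of the class: its electronic barrier less 3.7 kcal/mol, margin 0.6 kcal/mol: enough in at least four of five counted steps. Applied here the rule yields 65.9 kcal/mol, the calculation 65.9 kcal/mol; that leaves 0.0 kcal/mol, which is inside the margin.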